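Across `COC(=O)c1ccc([S@@:8](=[O:7])[C@@H:3](C)[CH3:2])cc1>>COC(=O)c1ccc([S:8][OH:7])cc1.C[CH:3]=[CH2:2]`, H2-O7 forms. H2-C2 breaks, and C3-S8 breaks.

The step drawn here, read from left to right, is a sulfoxide syn elimination.

What is the reactant? It is `COC(=O)c1ccc([S@@](=O)C(C)C)cc1`, an aryl isopropyl sulfoxide. S8 carries O7 through a double bond, a benzene ring on one side and the isopropyl group on the other, and it is drawn as a stereocentre. The ring bears a methyl ester para to S8.

Which atoms of the isopropyl group take part? C3 is the carbon bound to S8. It carries one hydrogen and two methyl groups, and one of these, C2, supplies H2.

Where does H2 go? Along the drawn connections the chain runs H2, C2, C3, S8, O7. H2 passes from C2 to O7, the far end of that chain.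

What comes out? One molecule gives two, and no formal charge is drawn on either side. The first product is the sulfenic acid `COC(=O)c1ccc([S:8][OH:7])cc1`, in which S8 is bound to the ring and to O7 by single bonds, and O7 carries the former H2. S8 bears no stereo mark here.

The second product is propene, `[CH2:2]=[CH:3]C`, in which C2-C3 rises to a double bond. C2 is its methylene end, and C3 is the inner alkene carbon, which carries the methyl group.

The zero of every barrier is the reactant at its lowest located minimum; the structures are the gas-phase ones throughout, and a solvent model is laid on them in single-point calculations; barriers are told in electronic energy, at B3LYP-D3(BJ)/def2-SVP.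

This step's barrier is 23.6 kcal/mol in a conductor-like polarizable continuum model of acetonitrile and 22.8 kcal/mol in the SMD (solvation model based on density) continuum model of acetonitrile, and the shift is -0.8 kcal/mol.

With 96 steps of this class counted, this change of model moves the barrier by -0.8 kcal/mol in the median; -1.0 kcal/mol to -0.4 kcal/mol covers eight of ten steps; this step belongs to those counted and lies within that span.

For a further step that belongs to this class, the barrier in the SMD model of acetonitrile is estimated as the one in the conductor-like model of acetonitrile less 0.8 kcal/mol, plus or minus 0.4 kcal/mol, the span's greatest distance from the median; the margin takes up the spread of the shift: how near a continuum model comes to a real solvent is another matter.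

Put to this step, the rule gives 23.6 kcal/mol less 0.8 kcal/mol, or 22.8 kcal/mol: to the tenth the barrier computed in the SMD model of acetonitrile; with nothing taken off the gap would be 0.8 kcal/mol. On the same geometries the more reliable ωB97M-V/def2-TZVP puts this step's gas-phase barrier 12.5 kcal/mol higher than B3LYP-D3(BJ)/def2-SVP does.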